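`COC(=O)O[CH:1]=[CH2:9].C[C:3](=[O:4])[O:8][OH:2]>>COC(=O)O[C@H:1]1[CH2:9][O:2]1.C[C:3]([OH:4])=[O:8]`

`[CH2:9]=[CH2:1].C[C:3](=[O:4])[O:8][OH:2]>>[CH2:9]1[CH2:1][O:2]1.C[C:3]([OH:4])=[O:8]`

The two reactions drawn here belong to one class: read from left to right, each is an epoxidation of an alkene by a peracid (the Prilezhaev reaction).

A single change separates the two structures: the group on C1 is methoxycarbonyloxy in the methoxycarbonyloxy member and hydrogen in the hydrogen member. In the methoxycarbonyloxy member that group joins C1 through an oxygen atom to a carbonyl carbon, which also bears a methoxy group. In the hydrogen member the alkene is ethylene. C1 and C9 are the two alkene carbons. The oxidant in both members is peracetic acid: its carbon C3 carries the carbonyl oxygen O4 and the peroxide oxygen O8, and O8 is bonded to the terminal oxygen O2, which holds the hydrogen H2. The bond changes are the same in both members. O2 forms new bonds to C1 and to C9, and C9-C1 drops to a single bond. The O2-O8 and O2-H2 bonds break. H2 forms a new bond to O4; C3-O4 drops to a single bond and O8-C3 rises to a double bond. The changed group stands directly on C1, an atom that gains a bond, and C9 is next to that atom. Each member gives acetic acid and an epoxide, a three-membered ring of two carbons and one oxygen: ethylene oxide from the hydrogen member, and from the methoxycarbonyloxy member an epoxide that keeps the group on a ring carbon.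

A gap is called only where it is larger than 1.0 kcal/mol; every barrier below is an electronic energy in the gas phase; one set of geometries, from B3LYP-D3(BJ)/def2-SVP, serves both levels; a barrier means, for both members, the height above the separated molecules.

The methoxycarbonyloxy member comes to a barrier of 31.9 kcal/mol at M06-2X/def2-TZVP, the hydrogen member to one of 30.0 kcal/mol; the hydrogen member's is the lower by 1.9 kcal/mol.

For the methoxycarbonyloxy member the barrier at ωB97M-V/def2-TZVP is 27.6 kcal/mol, for the hydrogen member it is 26.4 kcal/mol; the hydrogen member's is the lower by 1.2 kcal/mol.

Set against M06-2X/def2-TZVP, ωB97M-V/def2-TZVP moves the methoxycarbonyloxy member's barrier by -4.3 kcal/mol and the hydrogen member's by -3.6 kcal/mol: the gap (the hydrogen member's barrier less the methoxycarbonyloxy member's) goes from -1.9 kcal/mol to -1.2 kcal/mol and so moves by 0.7 kcal/mol.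

For the 570 pairs counted in this class, which 412 reactions make up, a barrier's move has a median size of 4.1 kcal/mol, a gap's move one of 0.2 kcal/mol, and eight of ten gaps move by no more than 0.5 kcal/mol; counted over the 443 pairs whose gap is called at M06-2X/def2-TZVP: the same order at ωB97M-V/def2-TZVP in 422, the other order in none, too close to call in 21; the count holds this pair too.

Should a further pair of this class come up, the gap at M06-2X/def2-TZVP stands for the gap at ωB97M-V/def2-TZVP, give or take 0.5 kcal/mol in eight cases of ten; a barrier by itself moves by 4.1 kcal/mol in the median, at least twice as far as a gap (0.2 kcal/mol); how true either level is lies outside these numbers.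

With 0.7 kcal/mol, the move of this pair's gap lies beyond the 0.5 kcal/mol that eight of ten keep; the hydrogen member has the lower barrier at M06-2X/def2-TZVP and at ωB97M-V/def2-TZVP alike: the order holds.

How often such an estimate holds was counted on some computed cases of the class; for further cases it may hold less often.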